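Start with the drawn reaction: `FC(F)(F)[C:4]([CH+]/[CH:7]=[CH:3]/C(F)(F)F)=[CH2:6]>>FC(F)(F)[C+:4]1C=[CH:7][C@@H:3](C(F)(F)F)[CH2:6]1`. Two trifluoromethyl groups sit on this chain, one on C4 and one on C3, and both stand at or next to the places where bonds change. C6 carries no such group: it is a bare methylene end, bonded to C4.

As drawn, from left to right, this step is a 4 pi electrocyclic ring closure of a pentadienyl cation.

The reactant is an open cation with a chain of five carbons, running C6, C4, an unlabelled methine carbon, C7, C3. It is drawn with two double bonds, C6-C4 and C7-C3, and the formal positive charge stands on the unlabelled carbon between them. That carbon has one hydrogen and no substituent. C7 likewise has one hydrogen. C4 has no hydrogen at all: its three partners are C6, the unlabelled carbon and its trifluoromethyl group. C3 has one hydrogen and its trifluoromethyl group, and the C7-C3 double bond is drawn E, with that group and the rest of the chain on opposite sides.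

The two ends of the chain, C6 and C3, are the atoms that join: C6-C3 forms, and no bond breaks. C6-C4 drops to a single bond, and C7-C3 drops to a single bond.

The product is a ring of five carbons. Its one double bond now links C7 to the formerly cationic carbon, and the formal positive charge stands on C4, which keeps its trifluoromethyl group. C3 now bears four different partners and is drawn as a defined stereocentre.

Geometries from B3LYP-D3(BJ)/def2-SVP; on them electronic energies in the gas phase, barriers from the reactant at its lowest located minimum. This step's barrier reads 13.3 kcal/mol at B3LYP-D3(BJ)/def2-SVP and 11.4 kcal/mol at ωB97M-V/def2-TZVP, a move by -1.9 kcal/mol. Of its class 188 steps are computed alike: for them that move has a median of -2.1 kcal/mol, and eight of ten lie between -4.1 kcal/mol and -0.4 kcal/mol: this step lies inside that span. For a next step of this class computed alike: add the class's median to the barrier at B3LYP-D3(BJ)/def2-SVP and allow for 2.0 kcal/mol: in eight of ten or more of these steps the sum lay that near the barrier at ωB97M-V/def2-TZVP. On this step itself 13.3 kcal/mol with the median added gives 11.2 kcal/mol, 0.2 kcal/mol from the 11.4 kcal/mol at ωB97M-V/def2-TZVP: within that allowance; with nothing added the two barriers lie 1.9 kcal/mol apart; this step is itself among the 188 steps counted.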